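`C[N+:8](C)([O-:3])[CH2:7][C:1]#[C:2]c1ccoc1`

In the reactant, N8 carries two methyl groups, a formal positive charge and O3, which bears a formal negative charge. The fourth group on N8 is the methylene carbon C7, which is joined to the alkyne carbon C1. The other alkyne carbon, C2, bears a furan ring through one of its ring carbons. The chain O3, N8, C7, C1, C2 links the two atoms that have to bond. The reaction as drawn is `C[N+:8](C)([O-:3])[CH2:7][C:1]#[C:2]c1ccoc1>>C[N:8](C)[O:3][C:2](c1ccoc1)=[C:1]=[CH2:7]`. As drawn, from left to right, this step is a [2,3] shift of propargylamine N-oxides to O-allenyl hydroxylamines. One bond forms and one breaks: C2-O3 forms and C7-N8 breaks. In the drawn product, O3 stands between N8 and C2, and the methylene end C7 is doubly bonded to C1. C1-C7 rises to a double bond, while the triple bond C2-C1 becomes a double bond.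

For all that comes next, the bond orders are of Wiberg's kind, in the IAO basis and the charges are IAO charges, at B3LYP-D3(BJ)/def2-SVP. How long are the two reacting bonds at the saddle point, how far has each come, and where does that point lie between reactant and product? The calculation has C7-N8 measuring 1.54 Å at the reactant end of the path and C2-O3 measuring 1.38 Å at the product end of the path. The optimised saddle point shows lengths of 2.16 Å for C2-O3 and 2.04 Å for C7-N8 at the transition state. Its bonding is described by a C2-O3 bond order of 0.26 and a C7-N8 bond order of 0.43. Along the carbon chain, the same structure carries a C1-C7 bond order of 1.37 and a C2-C1 bond order of 2.36. Set against the whole path, C2-O3 stands at 25% of its change in bond order, and C7-N8 stands at 51% of its change in bond order. At the transition state, C2-O3 is less advanced than C7-N8. The two forming and breaking bonds have made 38% of their change in bond order on average at the transition state, and the transition state is early.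

What becomes of the formal charges of the drawn reactant on the way to the saddle point? The oxygen appears as O3 with a charge of -0.70 e at the reactant end of the path and as O3 with a charge of -0.49 e at the transition state. The nitrogen appears as N8 with a charge of 0.29 e at the reactant end of the path and as N8 with a charge of 0.19 e at the transition state.

How high is the barrier, and how does its height depend on the method? For the energies, unless the sentence names something else, read every energy as electronic energy at ωB97M-V/def2-TZVP on geometries from B3LYP-D3(BJ)/def2-SVP in the gas phase and every barrier as measured from the minimum at the reactant end of the path. Keeping the structures of the saddle point and of the minima on both sides as B3LYP-D3(BJ)/def2-SVP gave them, the barrier in electronic energy above the minimum at the reactant end of the path in the gas phase is 10.1 kcal/mol at B3LYP-D3(BJ)/def2-SVP, 12.2 kcal/mol at B3LYP/6-31G(d), 22.6 kcal/mol at M06-2X/def2-TZVP, 16.1 kcal/mol at ωB97X-D/def2-SVP and 20.2 kcal/mol at ωB97M-V/def2-TZVP. What does a surrounding continuum do to that height? Going from the gas phase to the SMD (solvation model based on density) continuum model of acetonitrile at B3LYP-D3(BJ)/def2-SVP, in electronic energy, raises the barrier, counted from the reactant at its lowest located minimum, by 2.7 kcal/mol. For the second medium, going from the gas phase to the SMD (solvation model based on density) continuum model of toluene at B3LYP-D3(BJ)/def2-SVP, in electronic energy, raises the barrier, counted from the reactant at its lowest located minimum, by 1.6 kcal/mol. Where, then, does the step end? The path finishes with a -15.8 kcal/mol reaction energy at ωB97M-V/def2-TZVP//B3LYP-D3(BJ)/def2-SVP in the gas phase, in electronic energy, between the minima at the two ends of the path.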